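`COc1cccc([C:2]2=[CH:5][CH2:6][C:3](=O)[O:1][C@H:8]2C)c1`

The reactant is a six-membered ring of five carbons and one oxygen. C2 bears an aryl ring with a methoxy group in the meta position and is joined by a double bond to C5, which holds one hydrogen. Beside C5 stands the methylene carbon C6, attached to the carbonyl carbon C3 of a cyclic ester. The ester oxygen O1 links C3 to C8, and C8 carries a methyl group and a hydrogen and closes the ring back to C2.

The step as drawn is `COc1cccc([C:2]2=[CH:5][CH2:6][C:3](=O)[O:1][C@H:8]2C)c1>>COc1cccc(/[C:2]([CH:5]=[CH2:6])=[CH:8]\C)c1.O=[C:3]=[O:1]`. C6-C3 and C8-O1 break, while C2-C8 and C6-C5 rise to double bonds and C5-C2 drops to a single bond. O1-C3 gains double-bond character, and C3 leaves with both its oxygens as carbon dioxide. The step drawn here, read from left to right, is a retro-hetero-Diels-Alder loss of carbon dioxide from a 3,6-dihydro-2-pyranone to a diene.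

From these structures one would expect the very stable departing carbon dioxide to ease the barrier. The forecaster reasoned that conjugation of the new diene with the aryl ring on C2 should ease it as well. The forecaster mistakenly thought that the methoxy group might help to spread partial positive character at C2, though from the meta position it cannot donate to that carbon by resonance. The methyl group on C8, the forecaster added, should support the incipient double bond there. Even so, the forecaster judged that breaking a carbon-oxygen and a carbon-carbon single bond at once would remain costly for a neutral closed-shell step. The forecaster judged that forming carbon dioxide would roughly offset the loss of two single bonds. It reasoned that the conjugated aryl diene would tip the balance downhill.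

How high is the climb, and in which kind of energy? What follows is electronic energy at ωB97M-V/def2-TZVP on geometries from B3LYP-D3(BJ)/def2-SVP in the gas phase wherever nothing else is named, with each barrier counted from the reactant at its lowest located minimum. The saddle point presents a 42.5 kcal/mol barrier in electronic energy above the reactant at its lowest located minimum at ωB97M-V/def2-TZVP//B3LYP-D3(BJ)/def2-SVP in the gas phase. The blind forecast of 39.0 kcal/mol for the barrier in electronic energy above the reactant at its lowest located minimum at ωB97M-V/def2-TZVP//B3LYP-D3(BJ)/def2-SVP in the gas phase was 3.5 kcal/mol too low.

Zero-point energy is the vibrational energy that every molecule keeps even in its lowest state. Counting it for reactant and saddle point gives a 39.9 kcal/mol barrier in electronic energy with zero-point energy above the reactant at its lowest located minimum at ωB97M-V/def2-TZVP//B3LYP-D3(BJ)/def2-SVP in the gas phase. Going from electronic energy to electronic energy with zero-point energy at B3LYP-D3(BJ)/def2-SVP in the gas phase lowers the barrier, counted from the reactant at its lowest located minimum, by 2.6 kcal/mol. Next comes a 40.1 kcal/mol barrier in enthalpy above the reactant at its lowest located minimum at ωB97M-V/def2-TZVP//B3LYP-D3(BJ)/def2-SVP in the gas phase. The free-energy treatment gives a 40.0 kcal/mol barrier in free energy (harmonic, 1 atm) above the reactant at its lowest located minimum at ωB97M-V/def2-TZVP//B3LYP-D3(BJ)/def2-SVP in the gas phase. Treating the low modes separately yields a 39.7 kcal/mol barrier in free energy (low modes after Grimme, 1 atm) above the reactant at its lowest located minimum at ωB97M-V/def2-TZVP//B3LYP-D3(BJ)/def2-SVP in the gas phase. Going from electronic energy to free energy (low modes after Grimme, 1 atm) at B3LYP-D3(BJ)/def2-SVP in the gas phase lowers the barrier, counted from the reactant at its lowest located minimum, by 2.8 kcal/mol. Moving the standard state leaves a 40.0 kcal/mol barrier in free energy (harmonic, 1 M) above the reactant at its lowest located minimum at ωB97M-V/def2-TZVP//B3LYP-D3(BJ)/def2-SVP in the gas phase. The low-mode route ends with a 39.7 kcal/mol barrier in free energy (low modes after Grimme, 1 M) above the reactant at its lowest located minimum at ωB97M-V/def2-TZVP//B3LYP-D3(BJ)/def2-SVP in the gas phase.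

Where the step leads comes at the end. The path closes with a 2.8 kcal/mol reaction energy in electronic energy between the minima at the two ends of the path at ωB97M-V/def2-TZVP//B3LYP-D3(BJ)/def2-SVP in the gas phase. The path also shows a 1.8 kcal/mol reaction energy in electronic energy between the minima at the two ends of the path at B3LYP-D3(BJ)/def2-SVP in the gas phase. The product side shows a 3.9 kcal/mol reaction energy in electronic energy between the separate, relaxed molecules of the two sides at ωB97M-V/def2-TZVP//B3LYP-D3(BJ)/def2-SVP in the gas phase. The blind forecast of -7.0 kcal/mol for the reaction energy in electronic energy between the separate, relaxed molecules of the two sides at ωB97M-V/def2-TZVP//B3LYP-D3(BJ)/def2-SVP in the gas phase was 10.9 kcal/mol too low.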